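In `CC[C:2]#[N+:4][N-:9]C.CO[C:6]#[CH:1]>>CC[c:2]1[n:4][n:9](C)[c:6](OC)[cH:1]1`, an ethyl group sits on C2 and a methyl group on N9, while a methoxy group sits on C6 and a hydrogen on C1. The step drawn here, read from left to right, is a 1,3-dipolar cycloaddition of a nitrile imine to an alkyne. The nitrile imine `CC[C:2]#[N+:4][N-:9]C` offers a chain of three reacting atoms, C2, N4 and N9, drawn with a formal positive charge on N4 and a formal negative charge on N9. The alkyne `[CH:1]#[C:6]OC` is the methyl ether of acetylene, with C1 as its terminal carbon and C6 as the carbon bonded to oxygen. Two bonds form: C2-C1 joins the ethyl-bearing carbon to the terminal alkyne carbon, and N9-C6 joins the methyl-bearing nitrogen to the oxygen-bearing alkyne carbon. C2-N4 and C1-C6, each drawn as a triple bond in its reactant, are ring bonds of the neutral pyrazole `CC[c:2]1[cH:1][c:6](OC)[n:9](C)[n:4]1`. In that product the methyl and methoxy groups stand on neighbouring ring atoms, N9 and C6. N4, the ring atom with no group, lies between C2 and N9. A barrier is counted from the separated molecules; the geometries are those optimised in the gas phase, and a solvent model enters by single-point energies on them; the level is B3LYP-D3(BJ)/def2-SVP throughout, and the kind of energy is electronic. This step has a barrier of 3.6 kcal/mol in the gas phase and one of 6.2 kcal/mol in a conductor-like polarizable continuum model of acetonitrile; that makes a shift of +2.6 kcal/mol. Taking the 341 counted steps of the class together, a median shift of +2.1 kcal/mol is found, and a span of +1.3 kcal/mol to +3.1 kcal/mol for eight of ten; this step, itself counted, lies within that span. If a further step of this class is in question, the barrier in the conductor-like model of acetonitrile is estimated as the one in the gas phase plus 2.1 kcal/mol; the margin that goes with the estimate is 1.0 kcal/mol, the farthest that the span runs from its median; such a margin leaves the continuum model's own error aside. Worked through for this step, 3.6 kcal/mol plus 2.1 kcal/mol equals 5.7 kcal/mol, while the conductor-like model of acetonitrile gives 6.2 kcal/mol, and that leaves 0.5 kcal/mol, inside the margin; without the 2.1 kcal/mol of the rule the gap is 2.6 kcal/mol.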